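Which bonds change, and between which atoms, in the step `C[N+:4](=[CH2:9])[N-:6]C(=O)c1ccccc1.FC(F)(F)[C:1]#[CH:2]>>C[N:4]1[CH2:9][CH:2]=[C:1](C(F)(F)F)[N:6]1C(=O)c1ccccc1`, and how high is its barrier?

The answer starts from the groups on the reacting atoms. N4 bears a methyl group and a formal positive charge, and a double bond joins it to C9, a methylene carbon with two hydrogens. N6, the neighbour of N4, bears a formal negative charge and a benzoyl group, attached through its carbonyl carbon. In the alkyne `[CH:2]#[C:1]C(F)(F)F`, C2 is the terminal carbon and bears one hydrogen, and C1 bears the trifluoromethyl group.

The step drawn here, read from left to right, is a 1,3-dipolar cycloaddition of an azomethine imine to an alkyne.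

The azomethine imine contributes three atoms to the new ring, C9, N4 and N6, and the alkyne contributes two, C2 and C1. Two bonds form: C9-C2 joins the methylene carbon to the terminal alkyne carbon, and N6-C1 joins the benzoyl-bearing nitrogen to the carbon with the trifluoromethyl group. C9-N4 drops to a single bond, and C2-C1, a triple bond in the alkyne, is a double bond in the product. The formal charges on N4 and N6 are gone. The product `CN1CC=C(C(F)(F)F)N1C(=O)c1ccccc1` has a new five-membered ring with two adjacent nitrogens and one carbon-carbon double bond.

Gas phase, electronic energies, barriers from the separated molecules; the geometries come from B3LYP-D3(BJ)/def2-SVP. Between M06-2X/def2-TZVP and ωB97M-V/def2-TZVP this step's barrier moves by -1.2 kcal/mol: from 9.5 kcal/mol to 8.3 kcal/mol. That move has a median of -0.8 kcal/mol in its class (54 steps computed alike) and runs from -1.3 kcal/mol to -0.4 kcal/mol in eight of ten: this step lies inside that span. What carries over to a next step computed alike is the barrier at M06-2X/def2-TZVP plus the class's median, with an allowance of 0.5 kcal/mol, as an estimate of the barrier at ωB97M-V/def2-TZVP: it held in eight of ten or more of these steps. Left as it stands, this step's 9.5 kcal/mol at M06-2X/def2-TZVP lies 1.2 kcal/mol from its barrier at ωB97M-V/def2-TZVP; the class's median added gives a sum of 8.7 kcal/mol, 0.4 kcal/mol away: within the allowance. This step does not belong to the 54 steps counted.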